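`C[C:8]1=[N+:1]([O-:7])CCC1.C[C:3](C=O)=[CH2:4]`

The left-hand reactant is drawn as a five-membered ring. In it, C8 carries a methyl group and is joined by a double bond to N1, which bears a positive formal charge. N1 also holds O7, which bears a negative formal charge. Next to C8 and next to N1 the ring continues with methylene groups. On the right-hand reactant, C3 carries a methyl group and a formyl group, and C4 is a methylene end joined to C3 by a double bond. The reaction as drawn is `C[C:8]1=[N+:1]([O-:7])CCC1.C[C:3](C=O)=[CH2:4]>>C[C@@:8]12CCC[N:1]1[O:7][C@:3](C)(C=O)[CH2:4]2`.

The step drawn here, read from left to right, is a 1,3-dipolar cycloaddition of a nitrone to an alkene.

Reading the two sides against each other, C8 ends up bonded to C4, and O7 ends up bonded to C3. Two bonds form, C8-C4 and O7-C3. C8-N1 drops to a single bond, and C4-C3 drops to a single bond. C8 and C3 each end up with four bonds to atoms other than hydrogen, and the formyl group on C3 is drawn alike on both sides.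

By bond order is meant the Wiberg bond order in the IAO basis. For the energies, the setting, unless another is named: electronic energy, B3LYP-D3(BJ)/def2-SVP, the gas phase, with a barrier measured from the complex of the two partners. Look at the pairs C8-C4 and O7-C3. 2% of the way along the stretch of the path in which the bonds change, the electronic energy at B3LYP-D3(BJ)/def2-SVP in the gas phase lies 4.2 kcal/mol above the complex of the two partners; C8-C4 measures 2.65 Å (bond order 0.08), O7-C3 measures 2.62 Å (0.04).

How high is the barrier? The calculation finds a barrier of 12.6 kcal/mol above the complex of the two partners, in electronic energy at B3LYP-D3(BJ)/def2-SVP in the gas phase. Beside it stands a barrier of 17.2 kcal/mol above the complex of the two partners, in electronic energy at ωB97M-V/def2-TZVP//B3LYP-D3(BJ)/def2-SVP in the gas phase.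

Where does the transition state lie? The transition state lies at 43% of the stretch of the path in which the bonds change. Its shape is endo, with formyl as the reference group, and s-cis.

How far have the two forming bonds come at the transition state? At the transition state the two forming bonds stand, on average, at 38% of their change in bond order; under 40% counts as early and over 60% as late, so it is early; the per cent of the stretch measures something else, the place on the way.

And which of the two, O7-C3 or C8-C4, has come further there? At the transition state, O7-C3 is less advanced than C8-C4.

What lengths do C8-C4 and O7-C3 have a little way beyond that place? 49% of the way along the stretch of the path in which the bonds change, the electronic energy at B3LYP-D3(BJ)/def2-SVP in the gas phase lies 12.1 kcal/mol above the complex of the two partners; C8-C4 measures 1.91 Å (bond order 0.60), O7-C3 measures 2.26 Å (0.27).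

The path runs in one stage. Do C8-C4 and O7-C3 change together, or one after the other? Along the path O7-C3 lags behind C8-C4. C8-C4 has made half of its change by 43% of the stretch of the path in which the bonds change, and O7-C3 has made half of its change by 70% of that stretch.

Look once more at C8-C4 and O7-C3, the pairs that the drawing joins on the right-hand side. 97% of the way along the stretch of the path in which the bonds change, the electronic energy at B3LYP-D3(BJ)/def2-SVP in the gas phase lies 5.7 kcal/mol below the complex of the two partners; C8-C4 measures 1.57 Å (bond order 0.94), O7-C3 measures 1.59 Å (0.79). The point at 97% of that stretch is not the path's end: its energy stands 5.9 kcal/mol above the minimum at the product end of the path. The step has a -11.6 kcal/mol reaction energy between the minima at the two ends of the path, in electronic energy at B3LYP-D3(BJ)/def2-SVP in the gas phase.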